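`C[N:5](C)Cc1ccoc1.C[CH2:4][Br:3]`

Start with the nitrogen. N5 carries two methyl groups and a methylene that joins it to a furan ring, so the ring sits one carbon away from N5. The carbon it has to reach, C4, is the methylene of an ethyl group: it holds one methyl group, two hydrogens and the bromine Br3.

The step as drawn is `C[N:5](C)Cc1ccoc1.C[CH2:4][Br:3]>>C[N+:5](C)(Cc1ccoc1)[CH2:4]C.[Br-:3]`. The step drawn here, read from left to right, is a Menshutkin reaction (an amine with an alkyl halide). The N5-C4 bond forms and the C4-Br3 bond breaks. Two neutral molecules go in, and a cation with four carbons on N5 and a bromide ion come out.

The forecaster thought the two methyl groups would leave N5 easy to reach and rich in electrons. It expected the furan ring to trim the lone pair on N5 slightly, and it judged the flexible arm to get in the way only moderately. The forecaster expected the extra methyl group on C4 to make the climb a little harder than at a methyl halide, while it expected the good leaving group to keep the barrier in check. For the whole reaction the forecaster expected a release of energy. It reasoned that the continuum would favour both ions strongly and that the new carbon-nitrogen bond would be strong. It thought that bromide would be only moderately well served by an implicit model, and it thought the four alkyl-like groups around the cation would hold the gain back too.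

Now for the calculation: unless something else is named, an energy here is an electronic energy at ωB97M-V/def2-TZVP on geometries from B3LYP-D3(BJ)/ma-def2-SVP (with p functions on hydrogen) in a conductor-like polarizable continuum model of acetonitrile, and a barrier is counted from the separated molecules; the geometries were optimised in that medium too. The calculation puts the step at a 12.4 kcal/mol barrier in electronic energy above the separated molecules at ωB97M-V/def2-TZVP//B3LYP-D3(BJ)/ma-def2-SVP (with p functions on hydrogen) in a conductor-like polarizable continuum model of acetonitrile. The blind forecast of 23.0 kcal/mol for the barrier in electronic energy above the separated molecules at ωB97M-V/def2-TZVP//B3LYP-D3(BJ)/ma-def2-SVP (with p functions on hydrogen) in a conductor-like polarizable continuum model of acetonitrile came out 10.6 kcal/mol too high.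

A barrier needs a starting point, though, and the separated molecules are one of two on offer here. The other is the complex that the two partners form at the reactant end of the path. The same saddle point carries a 13.7 kcal/mol barrier in electronic energy above the complex of the two partners at ωB97M-V/def2-TZVP//B3LYP-D3(BJ)/ma-def2-SVP (with p functions on hydrogen) in a conductor-like polarizable continuum model of acetonitrile. The method behind the geometries gives its own view of how far apart the two starting points lie. Counted from the complex of the two partners the barrier in electronic energy at B3LYP-D3(BJ)/ma-def2-SVP (with p functions on hydrogen) in a conductor-like polarizable continuum model of acetonitrile is 2.5 kcal/mol higher than counted from the separated molecules. The depth of the complex is no sharp number here: in a double-zeta basis close partners borrow each other's basis functions, and that lowers both the complex and the transition state by a few kcal/mol against the separated molecules.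

Next comes the choice of method. Keeping the structures of the saddle point and of the minima on both sides as B3LYP-D3(BJ)/ma-def2-SVP (with p functions on hydrogen) gave them, the barrier in electronic energy above the separated molecules in a conductor-like polarizable continuum model of acetonitrile is 6.1 kcal/mol at B3LYP-D3(BJ)/ma-def2-SVP (with p functions on hydrogen), 10.8 kcal/mol at PBE0-D3(BJ)/def2-TZVP, 12.1 kcal/mol at ωB97X-D/def2-TZVP and 12.4 kcal/mol at ωB97M-V/def2-TZVP.

The medium comes last, with three continuum models side by side. Going from the gas phase to a conductor-like polarizable continuum model of dichloromethane at B3LYP-D3(BJ)/ma-def2-SVP (with p functions on hydrogen), both on the geometries optimised in a conductor-like polarizable continuum model of acetonitrile, in electronic energy, lowers the barrier, counted from the separated molecules, by 7.2 kcal/mol. The medium of the geometries comes next: going from the gas phase to a conductor-like polarizable continuum model of acetonitrile at B3LYP-D3(BJ)/ma-def2-SVP (with p functions on hydrogen), both on the geometries optimised in a conductor-like polarizable continuum model of acetonitrile, in electronic energy, lowers the barrier, counted from the separated molecules, by 8.2 kcal/mol. The last of the three: going from the gas phase to a conductor-like polarizable continuum model of water at B3LYP-D3(BJ)/ma-def2-SVP (with p functions on hydrogen), both on the geometries optimised in a conductor-like polarizable continuum model of acetonitrile, in electronic energy, lowers the barrier, counted from the separated molecules, by 8.3 kcal/mol.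

That leaves the place where the step ends up. The whole step has a reaction energy in electronic energy between the separate, relaxed molecules of the two sides at ωB97M-V/def2-TZVP//B3LYP-D3(BJ)/ma-def2-SVP (with p functions on hydrogen) in a conductor-like polarizable continuum model of acetonitrile that comes to -24.1 kcal/mol. The blind forecast of -14.0 kcal/mol for the reaction energy in electronic energy between the separate, relaxed molecules of the two sides at ωB97M-V/def2-TZVP//B3LYP-D3(BJ)/ma-def2-SVP (with p functions on hydrogen) in a conductor-like polarizable continuum model of acetonitrile came out 10.1 kcal/mol too high. The path itself has a reaction energy in electronic energy between the minima at the two ends of the path at ωB97M-V/def2-TZVP//B3LYP-D3(BJ)/ma-def2-SVP (with p functions on hydrogen) in a conductor-like polarizable continuum model of acetonitrile that comes to -27.7 kcal/mol. The method behind the geometries has a reaction energy in electronic energy between the minima at the two ends of the path at B3LYP-D3(BJ)/ma-def2-SVP (with p functions on hydrogen) in a conductor-like polarizable continuum model of acetonitrile that comes to -29.1 kcal/mol.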